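The question: for the step `C[S@:9](=[O:5])[CH2:1]/[CH:7]=[CH:4]/c1cccc([N+](=O)[O-])c1>>C[S:9][O:5][C@H:4](c1cccc([N+](=O)[O-])c1)[CH:7]=[CH2:1]`, how high is the barrier, how long are the forming and the breaking bond at the transition state, and where on the path does that transition state stand?

The forecaster pictured a cyclic transition state with both partial bonds present at once. The step drawn here, read from left to right, is a [2,3]-sigmatropic rearrangement of an allylic sulfoxide or selenoxide (the Mislow-Evans type). In the reactant, S9 carries a methyl group and O5, and it is bonded to the methylene carbon C1. C1 is joined to C7, C7 is double-bonded to C4, and C4 bears a phenyl ring with a nitro group in the meta position. In the product, O5 is bonded to C4 and S9 keeps O5 and its methyl group, while the double bond lies between C7 and the terminal carbon C1. So C1-S9 breaks and C4-O5 forms. C4-C7 drops to a single bond, C7-C1 rises to a double bond, and S9-O5 drops to a single bond. Five atoms, C1, C7, C4, O5 and S9, form the ring at the transition state.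

The forecaster reasoned that the aryl ring on C4 would be conjugated with the alkene in the reactant and that this conjugation would be lost in the product. It reasoned that the step should therefore run uphill, with a transition state on the later side of the path. In the forecaster's view the carbon-sulfur bond should already be much stretched at that point, and the carbon-oxygen bond should be fairly well developed. The forecaster thought that the nitro-bearing aryl group would help to spread the partial charge and radical character gathering at C4, and that this would hold the barrier down. The forecaster assumed that entropy would change little in an intramolecular cyclic step, so that the free-energy barrier should follow the electronic barrier. The forecaster concluded with a figure for the barrier and one for each of the two partial bonds, and it judged the transition state to be late, slightly past the midpoint.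

The answer starts with the height. The setting, unless another is named: free energy (harmonic, 1 M), PBE0-D3(BJ)/def2-TZVP//B3LYP-D3(BJ)/def2-SVP, the gas phase, with a barrier measured from the minimum at the reactant end of the path. For the climb itself, one set of structures, the saddle point and the minima on both sides as optimised at B3LYP-D3(BJ)/def2-SVP, gives a barrier in free energy (harmonic, 1 M) above the minimum at the reactant end of the path in the gas phase of 11.5 kcal/mol at B3LYP-D3(BJ)/def2-SVP, 18.4 kcal/mol at M06-2X/6-311+G(d,p), 24.1 kcal/mol at M06-2X/def2-TZVP, 17.9 kcal/mol at ωB97X-D/def2-SVP and 22.3 kcal/mol at PBE0-D3(BJ)/def2-TZVP. The blind forecast of 24.0 kcal/mol for the barrier in free energy (harmonic, 1 M) above the minimum at the reactant end of the path at PBE0-D3(BJ)/def2-TZVP//B3LYP-D3(BJ)/def2-SVP in the gas phase lies 1.7 kcal/mol over the calculated value and counts as a hit. The calculation also has a reaction energy of 8.7 kcal/mol in free energy (harmonic, 1 M) between the minima at the two ends of the path at PBE0-D3(BJ)/def2-TZVP//B3LYP-D3(BJ)/def2-SVP in the gas phase.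

For the carbon-oxygen bond the path ends with a C4-O5 distance of 1.43 Å at the product end of the path, and the optimised saddle point has a C4-O5 distance of 2.04 Å at the transition state. The forecast of 2.05 Å for C4-O5 is 0.01 Å longer than the calculated value and counts as a hit. The carbon-sulfur bond opens the path with a C1-S9 distance of 1.90 Å at the reactant end of the path, and the saddle point shows a C1-S9 distance of 2.60 Å at the transition state. The forecast of 2.35 Å for C1-S9 is 0.25 Å shorter than the calculated value.

The remaining item is the position of the transition state. The bond orders are of Wiberg's kind, in the IAO basis and the charges are IAO charges, at B3LYP-D3(BJ)/def2-SVP. The two bonds of the drawing stand at a C4-O5 bond order of 0.37 at the transition state and a C1-S9 bond order of 0.27. The allyl unit and the sulfinyl link carry a C7-C1 bond order of 1.57, a C4-C7 bond order of 1.34 and an S9-O5 bond order of 1.15. The path runs in one stage. Along the path C1-S9 changes before C4-O5. C4-O5 has covered 37% of the way to its product bond order at the transition state, while C1-S9 has covered 66% of the way to its product bond order. The two forming and breaking bonds have made 51% of their change in bond order on average. The blind forecast that the transition state would be late does not hold: this is a central transition state.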